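The bonds to make and break, read off `O=[C:3]=[CH:5]/[CH:1]=[CH:6]\[CH:9]=[CH:7]\OC(F)(F)F>>O=[C:3]1[CH:5]=[CH:1][CH:6]=[CH:9][C@H:7]1OC(F)(F)F`: C3-C7 is the one new bond, and no bond breaks. The step drawn here, read from left to right, is a six-electron ring closure of a dienylketene to a cyclohexa-2,4-dienone. The left side is an open chain. C3 is the ketene carbon, double-bonded to its oxygen and to C5, with no hydrogen on it. C5, C1, C6 and C9 each carry one hydrogen; C1-C6 is drawn cis, with C5 and C9 on the same side. C7, the other end of the chain, carries one hydrogen and the oxygen of the trifluoromethoxy group, and that oxygen stands trans to C6 across C9-C7. The right side is a six-membered carbocycle, ring atoms C3, C5, C1, C6, C9 and C7 in that order. Along the chain, C3-C5, C1-C6 and C9-C7 each drop to a single bond, while C5-C1 and C6-C9 each rise to a double bond. C7 ends up a saturated ring carbon and a stereocentre, with one configuration drawn, and C3 sits next to it as the ring's ketone carbon. Nothing was optimised in a solvent model: the gas-phase geometries are kept, and the energy in such a model is computed on them as they are; as its zero a barrier has the minimum at the reactant end of the path; the barriers told here are electronic energies, all at B3LYP-D3(BJ)/def2-SVP. This step's barrier stands at 7.3 kcal/mol in the gas phase and at 6.7 kcal/mol in a conductor-like polarizable continuum model of acetonitrile; the shift with the change of medium is -0.6 kcal/mol. With 67 steps of this class counted, the median of the shifts is -0.4 kcal/mol, and -0.5 kcal/mol to -0.1 kcal/mol is the span of eight in ten; this step belongs to those counted and lies below that span. For a further step that belongs to this class, to get the barrier in the conductor-like model of acetonitrile, take 0.4 kcal/mol off the one in the gas phase, the margin being 0.3 kcal/mol, the span's greatest distance from the median; the margin speaks of the shift alone and leaves open whether the continuum model is right; the margin of this class is larger than half of its median shift (0.3 kcal/mol against 0.4 kcal/mol): in eight of ten counted steps the barrier shifts the same way, by -0.5 kcal/mol at one end and -0.1 kcal/mol at the other. On the present step 7.3 kcal/mol less 0.4 kcal/mol comes out at 6.9 kcal/mol; the barrier computed in the conductor-like model of acetonitrile is 6.7 kcal/mol; the gap, 0.2 kcal/mol, lies inside the margin; had nothing been taken off, 0.6 kcal/mol would lie between the two; the margin goes by the span's longer side, so a step past the end that lies nearer the median may still be inside it.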